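`C[C@:1]1([C:8](=O)C(F)(F)F)[CH:4]=[CH:9][CH:2]=[CH:3]1`

All right, let us stand at the board and read the drawing. C1 is a saturated ring carbon, and it carries a methyl group and a trifluoroacetyl group. The carbonyl carbon of that group is C8, and a trifluoromethyl group sits on C8. The ring has five members. C1 has two ring neighbours, C3 and C4, and each of them bears one hydrogen. We draw the double bonds of the reactant between C4 and C9 and between C2 and C3.

We put the step on the board: `C[C@:1]1([C:8](=O)C(F)(F)F)[CH:4]=[CH:9][CH:2]=[CH:3]1>>C[C:1]1=[CH:3][CH:2]=[CH:9][C@@H:4]1[C:8](=O)C(F)(F)F`. As drawn, from left to right, this step is a [1,5]-sigmatropic shift of an acyl group around a cyclopentadiene ring.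

In the drawing, C8-C4 forms and C8-C1 breaks. C1-C3 rises to a double bond and C9-C2 rises to a double bond. C4-C9 drops to a single bond and C2-C3 drops to a single bond. For what comes next, the bond orders are of Wiberg's kind, in the IAO basis.

The forecaster reasoned that C8 could bridge C1 and C4. It expected the two bond changes to be coupled through that bridging carbon, and it concluded that C8-C1 and C8-C4 should change together. The forecaster judged the driving force to be small, so the transition state should lie roughly midway. The forecaster pictured a single saddle point and a path running directly down in one stage. The forecaster argued that the trifluoromethyl group would make C8 strongly electrophilic. It expected this carbon and the small ring to keep the barrier toward the low end.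

Before we follow the path, energies are given in electronic energy at B3LYP-D3(BJ)/def2-SVP in the gas phase, unless something else is named, and a barrier is counted from the minimum at the reactant end of the path.

We start with C8-C4 and C8-C1 on the climb. At 25% of the stretch of the path in which the bonds change the electronic energy at B3LYP-D3(BJ)/def2-SVP in the gas phase is 12.1 kcal/mol above the minimum at the reactant end of the path, with C8-C4 at 2.07 Å (bond order 0.16), C8-C1 at 1.59 Å (0.84).

Where does the transition state lie? The transition state lies at 49% of the stretch of the path in which the bonds change. How do C8-C4 and C8-C1 stand there? At 49% of the stretch of the path in which the bonds change the electronic energy at B3LYP-D3(BJ)/def2-SVP in the gas phase is 21.4 kcal/mol above the minimum at the reactant end of the path, with C8-C4 at 1.79 Å (bond order 0.52), C8-C1 at 1.80 Å (0.51). The blind forecast that the transition state would be central holds: judged by how far the bond changes have come, the transition state is central.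

How high is that saddle point? The calculation gives a 21.4 kcal/mol barrier in electronic energy above the minimum at the reactant end of the path at B3LYP-D3(BJ)/def2-SVP in the gas phase. Right beside it stands a 24.3 kcal/mol barrier in electronic energy above the minimum at the reactant end of the path at ωB97M-V/def2-TZVP//B3LYP-D3(BJ)/def2-SVP in the gas phase. The blind forecast of 17.0 kcal/mol for the barrier in electronic energy above the minimum at the reactant end of the path at B3LYP-D3(BJ)/def2-SVP in the gas phase came out 4.4 kcal/mol too low.

Now the sequence, for C8-C4 and C8-C1. C8-C4 reaches half of its change at 47% of the stretch of the path in which the bonds change, and C8-C1 reaches half of its change at 51% of that stretch. The blind forecast that the two bonds would change together along the path is left without a verdict here.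

We go on to the same two bonds, C8-C4 and C8-C1, beyond the saddle point. At 77% of the stretch of the path in which the bonds change the electronic energy at B3LYP-D3(BJ)/def2-SVP in the gas phase is 10.0 kcal/mol above the minimum at the reactant end of the path, with C8-C4 at 1.57 Å (bond order 0.88), C8-C1 at 2.12 Å (0.14). The point at 77% of that stretch is not the path's end: its energy stands 13.2 kcal/mol above the minimum at the product end of the path. For the step as drawn we have a reaction energy of -3.2 kcal/mol in electronic energy between the minima at the two ends of the path at B3LYP-D3(BJ)/def2-SVP in the gas phase. The blind forecast that the path would run in one stage holds: along the path the bonds change in one stage.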